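The forecaster could see the two reactants, `C=C(C)C` and `[H]/N=C(\C)O`, the product `C=C(O)NC(C)(C)C`, and which bonds change between them. It saw no energy, no distance and no bond order from the calculation.

The drawn structures say this much. With labels the reaction is `C[C:8](C)=[CH2:9].[H]/[N:1]=[C:4](/O)[CH3:7]>>C[C:8](C)([NH:1][C:4](O)=[CH2:7])[CH3:9]`. C7 is the methyl carbon next to C4, and H7 is one of its hydrogens. C8 is the alkene carbon that bears the two methyl groups, and C9 is the methylene end. Between reactants and product, C7-H7 breaks, C9-H7 forms and C8-N1 forms. N1-C4 drops to a single bond, C4-C7 rises to a double bond, and C8-C9 drops to a single bond. The six reacting atoms make up a ring at the transition state.

The forecaster pictured a group transfer in which all three bonds would change at once around that ring. It reasoned that the alkene would be a poor partner for such a transfer. It thought that the nitrogen partner, though made nucleophilic at N1 by the hydroxyl group, would lack a polarisation to pair with it. The forecaster judged that the new bond to C8 would be weak at the transition state. The forecaster concluded that the barrier should be a high one, since both partners seemed to it unactivated. For the hydrogen it expected a place roughly in the middle between its two carbons, with the breaking bond guessed somewhat the shorter of the two. From that it expected a balanced transition state.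

Now the calculation. A word on the terms comes before the geometry: by bond order is meant the Wiberg bond order in the IAO basis, by charge the IAO charge, at B3LYP-D3(BJ)/def2-SVP on the data set's geometries. The saddle point shows lengths of 1.29 Å for C9-H7 and 2.28 Å for C8-N1 and 1.56 Å for C7-H7 at the transition state. The guess that the breaking C7-H7 bond would be shorter than the forming C9-H7 bond does not hold. The calculation gives a C9-H7 bond order of 0.57, a C7-H7 bond order of 0.33 and a C8-N1 bond order of 0.32. On how far each has come: C9-H7 stands at 60% of its change in bond order, and C7-H7 stands at 66% of its change in bond order. For the bond to nitrogen, C8-N1 stands at 33% of its change in bond order. On the hydrogen's new bond and the nitrogen's new bond: at the transition state, C9-H7 is further along than C8-N1. Over the whole set, the three forming and breaking bonds have made 53% of their change in bond order on average at the transition state. The calculation also gives a synchronicity of 0.81 at the transition state. The charges there come out as -0.53 e on N1 at the transition state and 0.13 e on C8.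

The energies need their convention: unless something else is named, an energy here is an electronic energy at B3LYP-D3/TZVP in the gas phase, and a barrier is counted from the separate reactants, each as the data set optimised it on its own. The RGD1 data set gives the energies, at B3LYP-D3/TZVP; ours, on the set's geometries, are the bond orders and charges, at B3LYP-D3(BJ)/def2-SVP; the set assigned the saddle point to this reaction with a trained classifier, and it reports no path followed from it at a DFT level. The calculation gives a 40.6 kcal/mol barrier in electronic energy at B3LYP-D3/TZVP in the gas phase (above the separate reactants, each as the data set optimised it on its own). Between the two sides it gives a reaction energy in electronic energy at B3LYP-D3/TZVP in the gas phase (between the molecules of the two sides, each as the data set optimised it on its own) that comes to -1.8 kcal/mol. For the back reaction it gives a reverse barrier of 42.4 kcal/mol in electronic energy at B3LYP-D3/TZVP in the gas phase (above the product as the data set optimised it on its own).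

That leaves the verdicts, item by item. On the barrier: the blind forecast of 40.0 kcal/mol for the barrier in electronic energy at B3LYP-D3/TZVP in the gas phase (above the separate reactants, each as the data set optimised it on its own) lies 0.6 kcal/mol under the calculated value and counts as a hit. On the look of the transition state: the blind forecast that the transition state would be central holds: this is a central transition state. On the forming bond to hydrogen: the blind forecast of 1.42 Å for C9-H7 at the transition state is 0.13 Å longer than the calculated value and counts as a hit. On the breaking bond to hydrogen: the forecast of 1.35 Å for C7-H7 is 0.21 Å shorter than the calculated value.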